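`CC(C)(C)[C@H:1]([CH:2]=[CH2:7])[S:5][C:4]#[N:6]`

We have to make N6-C7 and break S5-C1, and those are the two bonds that come or go outright. Our reactant is `CC(C)(C)[C@H:1]([CH:2]=[CH2:7])[S:5][C:4]#[N:6]`: C1 carries the tert-butyl group and the sulfur, C2 and C7 make up the vinyl end, and S5 is joined to C4, which holds N6 by a triple bond. The product is `CC(C)(C)/[CH:1]=[CH:2]/[CH2:7][N:6]=[C:4]=[S:5]`. On the way, C1-C2 rises to a double bond and C2-C7 drops to a single bond. In the same step, C4-S5 rises to a double bond and N6-C4 drops to a double bond. At the saddle point the reacting atoms form a ring of six atoms: C1, C2, C7, N6, C4 and S5.

The saddle point and the minima on both sides were optimised at B3LYP-D3(BJ)/def2-SVP in the gas phase, and every other level on our board is a single point on those geometries. Three questions stand open. How high is this barrier at the geometry's own level? What does each of the other levels give for the same saddle point? And how far does each stand from the geometry's own number?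

The level is B3LYP-D3(BJ)/def2-SVP in the gas phase and the energies are given in electronic energy, unless something else is named; a barrier is counted from the reactant at its lowest located minimum. For the step as we have drawn it, the calculation gives a 15.6 kcal/mol barrier in electronic energy above the reactant at its lowest located minimum at B3LYP-D3(BJ)/def2-SVP in the gas phase. Keeping the basis set and taking away the dispersion term, we write down a 16.3 kcal/mol barrier in electronic energy above the reactant at its lowest located minimum at B3LYP/def2-SVP//B3LYP-D3(BJ)/def2-SVP in the gas phase. With the second basis set, the same saddle point carries a 15.0 kcal/mol barrier in electronic energy above the reactant at its lowest located minimum at B3LYP/6-31G(d)//B3LYP-D3(BJ)/def2-SVP in the gas phase. Putting the dispersion term back, we have a 14.3 kcal/mol barrier in electronic energy above the reactant at its lowest located minimum at B3LYP-D3(BJ)/6-31G(d)//B3LYP-D3(BJ)/def2-SVP in the gas phase. Two levels remain on the board. The first of them assigns this saddle point a 19.6 kcal/mol barrier in electronic energy above the reactant at its lowest located minimum at PBE0-D3(BJ)/def2-TZVP//B3LYP-D3(BJ)/def2-SVP in the gas phase. The last one assigns it a 23.4 kcal/mol barrier in electronic energy above the reactant at its lowest located minimum at M06-2X/def2-TZVP//B3LYP-D3(BJ)/def2-SVP in the gas phase.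

Now we turn to the two ends of the step, taken in the same order. We begin with a -13.3 kcal/mol reaction energy in electronic energy between the separate, relaxed molecules of the two sides at B3LYP-D3(BJ)/def2-SVP in the gas phase. Next on our list is a -17.0 kcal/mol reaction energy in electronic energy between the separate, relaxed molecules of the two sides at B3LYP/def2-SVP//B3LYP-D3(BJ)/def2-SVP in the gas phase. The second basis set brings a -14.7 kcal/mol reaction energy in electronic energy between the separate, relaxed molecules of the two sides at B3LYP/6-31G(d)//B3LYP-D3(BJ)/def2-SVP in the gas phase. With dispersion included, we note a -11.0 kcal/mol reaction energy in electronic energy between the separate, relaxed molecules of the two sides at B3LYP-D3(BJ)/6-31G(d)//B3LYP-D3(BJ)/def2-SVP in the gas phase. The remaining two entries are a -10.5 kcal/mol reaction energy in electronic energy between the separate, relaxed molecules of the two sides at PBE0-D3(BJ)/def2-TZVP//B3LYP-D3(BJ)/def2-SVP in the gas phase. and a -7.7 kcal/mol reaction energy in electronic energy between the separate, relaxed molecules of the two sides at M06-2X/def2-TZVP//B3LYP-D3(BJ)/def2-SVP in the gas phase.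

How far, then, does each barrier stand from the geometry's own number? We start with the dispersion term: at B3LYP-D3(BJ)/def2-SVP, in electronic energy, the D3(BJ) dispersion term moves the barrier, counted from the reactant at its lowest located minimum, by 0.7 kcal/mol, which counts as about the same. For the second basis set, going from B3LYP-D3(BJ)/def2-SVP to B3LYP/6-31G(d)//B3LYP-D3(BJ)/def2-SVP, in electronic energy in the gas phase, moves the barrier, counted from the reactant at its lowest located minimum, by 0.5 kcal/mol, which counts as about the same (this shift includes the effect of dropping the dispersion correction). Keeping the dispersion term on that basis set, going from B3LYP-D3(BJ)/def2-SVP to B3LYP-D3(BJ)/6-31G(d)//B3LYP-D3(BJ)/def2-SVP, in electronic energy in the gas phase, lowers the barrier, counted from the reactant at its lowest located minimum, by 1.2 kcal/mol. Of the two levels left, we take the first: going from B3LYP-D3(BJ)/def2-SVP to PBE0-D3(BJ)/def2-TZVP//B3LYP-D3(BJ)/def2-SVP, in electronic energy in the gas phase, raises the barrier, counted from the reactant at its lowest located minimum, by 4.0 kcal/mol. And for the last one on our board, going from B3LYP-D3(BJ)/def2-SVP to M06-2X/def2-TZVP//B3LYP-D3(BJ)/def2-SVP, in electronic energy in the gas phase, raises the barrier, counted from the reactant at its lowest located minimum, by 7.8 kcal/mol.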